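Student: How far does the barrier of this fragmentation move when the same saddle point is evaluated with another functional?

Tutor: Let us begin with the bonds. In the reactant `C=[N:2][C@H:3](N)[CH2:6][C:5]#N` two bonds break, C3-N2 and C6-C5, and one new bond forms, N2-C5. Read the structure as drawn. C3 carries an amino group, the imine nitrogen N2 and the methylene carbon C6. C6 in turn carries the cyano carbon C5. When N2 leaves C3 and C5 leaves C6, these two atoms join each other, and the cyano group ends up on the imine nitrogen in `C=[N:2][C:5]#N`. What remains is C3 and C6 with the amino group, and C3-C6 rises to a double bond in `N[CH:3]=[CH2:6]`. So one molecule becomes two. At the saddle point the four reacting atoms, N2, C3, C6 and C5, form a ring of four.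

The saddle point and the minima on both sides of it were optimised at B3LYP-D3(BJ)/def2-SVP, and every other level is a single point on those geometries. Two questions are open. How high is the climb to that four-membered arrangement? And how does the number respond when only the level changes?

A convention is needed before any energy is named: unless something else is named, an energy here is an electronic energy at B3LYP-D3(BJ)/def2-SVP in the gas phase, and a barrier is counted from the minimum at the reactant end of the path. For the climb the calculation gives a 63.2 kcal/mol barrier in electronic energy above the minimum at the reactant end of the path at B3LYP-D3(BJ)/def2-SVP in the gas phase. For the two fragments against the reactant it gives a reaction energy of 20.4 kcal/mol in electronic energy between the minima at the two ends of the path at B3LYP-D3(BJ)/def2-SVP in the gas phase.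

Now take the other levels one functional after another. We start with the same functional and basis set, with the dispersion term left out, where the calculation gives a 63.2 kcal/mol barrier in electronic energy above the minimum at the reactant end of the path at B3LYP/def2-SVP//B3LYP-D3(BJ)/def2-SVP in the gas phase. As for the shift, going from B3LYP-D3(BJ)/def2-SVP to B3LYP/def2-SVP//B3LYP-D3(BJ)/def2-SVP, in electronic energy in the gas phase, moves the barrier, counted from the minimum at the reactant end of the path, by 0.0 kcal/mol, which counts as about the same. The fragments then come out with a reaction energy of 20.5 kcal/mol in electronic energy between the minima at the two ends of the path at B3LYP/def2-SVP//B3LYP-D3(BJ)/def2-SVP in the gas phase.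

Next both the functional and the basis set change. The calculation then gives a 71.1 kcal/mol barrier in electronic energy above the minimum at the reactant end of the path at M06-2X/def2-TZVP//B3LYP-D3(BJ)/def2-SVP in the gas phase. Against the geometry's own level, going from B3LYP-D3(BJ)/def2-SVP to M06-2X/def2-TZVP//B3LYP-D3(BJ)/def2-SVP, in electronic energy in the gas phase, raises the barrier, counted from the minimum at the reactant end of the path, by 7.9 kcal/mol. The accompanying value for the fragments is a reaction energy of 24.4 kcal/mol in electronic energy between the minima at the two ends of the path at M06-2X/def2-TZVP//B3LYP-D3(BJ)/def2-SVP in the gas phase.

The third functional keeps that basis set, and with it the calculation gives a 70.4 kcal/mol barrier in electronic energy above the minimum at the reactant end of the path at ωB97M-V/def2-TZVP//B3LYP-D3(BJ)/def2-SVP in the gas phase. The fragments come out with a reaction energy of 26.1 kcal/mol in electronic energy between the minima at the two ends of the path at ωB97M-V/def2-TZVP//B3LYP-D3(BJ)/def2-SVP in the gas phase. For the shift of the climb, going from B3LYP-D3(BJ)/def2-SVP to ωB97M-V/def2-TZVP//B3LYP-D3(BJ)/def2-SVP, in electronic energy in the gas phase, raises the barrier, counted from the minimum at the reactant end of the path, by 7.2 kcal/mol.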